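`N#CC[N:1]=[N+:5]=[N-:2].CO[C:6]#[CH:8]`

The bonds change within a ring of five atoms: N1, N5 and N2 of the azide `N#CC[N:1]=[N+:5]=[N-:2]`, and C6 and C8 of the alkyne `[CH:8]#[C:6]OC`. N1 carries the cyanomethyl group, N5 is the central nitrogen with the formal positive charge, and N2 is the terminal nitrogen with the formal negative charge. C6 bears the methoxy group and C8 bears a hydrogen. In the single step `N#CC[N:1]=[N+:5]=[N-:2].CO[C:6]#[CH:8]>>CO[c:6]1[n:1](CC#N)[n:5][n:2][cH:8]1` the two molecules become one. N1-C6 forms and N2-C8 forms, which closes the triazole `COc1cnnn1CC#N`. In it the methoxy-bearing carbon stands next to the substituted nitrogen.

How high is the saddle point of this ring closure? And how does the answer depend on the kind of energy in which it is quoted? One convention has to be fixed at the outset: the level is ωB97M-V/def2-TZVP//B3LYP-D3(BJ)/def2-SVP in the gas phase and the energies are given in electronic energy, unless something else is named; a barrier is counted from the separated molecules.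

For the bare climb the calculation gives a barrier of 16.6 kcal/mol in electronic energy above the separated molecules at ωB97M-V/def2-TZVP//B3LYP-D3(BJ)/def2-SVP in the gas phase. This is the starting value for everything below.

The next kind includes the vibrational ground state, and going from electronic energy to electronic energy with zero-point energy at B3LYP-D3(BJ)/def2-SVP in the gas phase moves the barrier, counted from the separated molecules, by 0.6 kcal/mol, which counts as about the same. The result is a barrier of 17.3 kcal/mol in electronic energy with zero-point energy above the separated molecules at ωB97M-V/def2-TZVP//B3LYP-D3(BJ)/def2-SVP in the gas phase.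

The enthalpy of activation is the enthalpy of the saddle point minus the enthalpy of the starting materials, each taken with its thermal energy and its pressure-volume term. The computed value is a barrier of 16.9 kcal/mol in enthalpy above the separated molecules at ωB97M-V/def2-TZVP//B3LYP-D3(BJ)/def2-SVP in the gas phase. Seen from the starting value, going from electronic energy to enthalpy at B3LYP-D3(BJ)/def2-SVP in the gas phase moves the barrier, counted from the separated molecules, by 0.2 kcal/mol, which counts as about the same.

What happens on the way to the free energy, where two molecules are set against one saddle point? With all modes treated as harmonic, going from electronic energy to free energy (harmonic, 1 atm) at B3LYP-D3(BJ)/def2-SVP in the gas phase raises the barrier, counted from the separated molecules, by 12.3 kcal/mol. The saddle point then stands at a barrier of 29.0 kcal/mol in free energy (harmonic, 1 atm) above the separated molecules at ωB97M-V/def2-TZVP//B3LYP-D3(BJ)/def2-SVP in the gas phase.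

The treatment of the low modes is a separate choice. With the alternative treatment, going from electronic energy to free energy (low modes after Grimme, 1 atm) at B3LYP-D3(BJ)/def2-SVP in the gas phase raises the barrier, counted from the separated molecules, by 13.1 kcal/mol, and this corresponds to a barrier of 29.8 kcal/mol in free energy (low modes after Grimme, 1 atm) above the separated molecules at ωB97M-V/def2-TZVP//B3LYP-D3(BJ)/def2-SVP in the gas phase.

The standard state remains. With the corrected low modes the calculation yields a barrier of 27.9 kcal/mol in free energy (low modes after Grimme, 1 M) above the separated molecules at ωB97M-V/def2-TZVP//B3LYP-D3(BJ)/def2-SVP in the gas phase. For the harmonic treatment, going from electronic energy to free energy (harmonic, 1 M) at B3LYP-D3(BJ)/def2-SVP in the gas phase raises the barrier, counted from the separated molecules, by 10.4 kcal/mol. The same saddle point is then quoted with a barrier of 27.1 kcal/mol in free energy (harmonic, 1 M) above the separated molecules at ωB97M-V/def2-TZVP//B3LYP-D3(BJ)/def2-SVP in the gas phase.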